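Here is today's case, and I want you to read it from left to right: `s1c(nc2ccc(cc21)F)N(CN1CCN(c2cc3n(CC)cc(c(c3cc2F)=O)C(=O)O)CC1)[C:4]([O:1][C:6]([CH3:8])(C)C)=[O:7]>>c1c(cc2c(c1)nc(s2)N(CN1CCN(CC1)c1c(cc2c(n(CC)cc(c2=O)C(=O)O)c1)F)[C:4](=[O:1])[OH:7])F.[C:6](=[CH2:8])(C)C`.

What came to the forecaster's mind on seeing these structures? The forecaster pictured the carbonyl oxygen O7 reaching back to take the methyl hydrogen H8 from C8, while O1-C6 would break in the same act. The forecaster reasoned that the tertiary centre C6 would matter most. Its two remaining methyl groups should stabilise developing positive charge. The transition state should therefore look like a tert-butyl cation paired with a carbamate anion, with O1-C6 very long.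

And the hydrogen? The forecaster expected C8-H8 to be clearly stretched but short of broken, because the basic carbonyl oxygen should pull the proton from an acidified methyl group. The hydrogen should be roughly shared between C8 and O7, slightly closer to carbon.

What about the height of the barrier? The forecaster reasoned that the nitrogen on C4 would make O7 more basic. The electron-poor benzothiazole ring on that nitrogen should help the departing carbamate accept negative charge. That should make the leaving group somewhat better and lower the barrier slightly. The forecaster judged the barrier from the high temperatures that it expected this step to need in the gas phase.

Now leave the forecast and read the drawn change with me. The reaction is a loss of isobutene from a tert-butyl carbamate. O1-C6 breaks, C8-H8 breaks, and O7-H8 forms. C4-O7 falls to a single bond, C4-O1 turns into a double bond, and C6-C8 turns into a double bond.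

The source of the energies and coordinates is OrbMol v2, a neural network potential. The potential mimics ωB97M-V with def2-TZVPD. The electronic energies were corrected by a small network taught on like steps at the potential's target DFT level. One convention for you: barriers count from the minimum at the start of the path, in gas-phase electronic energy.

How high is the climb? The calculation returns a barrier of 37.6 kcal/mol. The blind forecast of 39.0 kcal/mol for the barrier was 1.4 kcal/mol too high. Next comes a 12.0 kcal/mol reaction energy from start to end of the path, the products staying together as one complex. The path was traced from a single starting conformer.

Now the bonds themselves, and one definition for you: the bond orders are Wiberg's, computed with GFN2-xTB. Begin with the bond to the tertiary carbon, where you find O1-C6 at 1.48 Å at the path's reactant end and O1-C6 measuring 2.35 Å in the transition structure. The forecast of 2.40 Å for O1-C6 came out 0.05 Å too long.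

And the new bond to H8? You can read O7-H8 measuring 1.47 Å in the transition state and O7-H8 measuring 0.98 Å at the product end of the path. Beside these lengths stand a bond order of 0.10 for O1-C6 at the saddle and a bond order of 0.24 for O7-H8. Around C4 you have a bond order of 1.38 for C4-O7 and a bond order of 1.48 for C4-O1. The isobutene side shows a bond order of 1.36 for C6-C8.

What remains? The carbon-hydrogen bond at C8 remains. Here you have a bond order of 0.57 for C8-H8. Its lengths come to C8-H8 measuring 1.09 Å at the reactant end of the path and C8-H8 measuring 1.23 Å in the transition state. The forecast of 1.30 Å for C8-H8 turned out 0.07 Å too long. Zero-point energy is not part of the electronic energies, while a hydrogen moves in this step.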